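Look with me at what sits on the reacting atoms, and take the two reactions as drawn: `O=[C:1]=[C:3](Br)Br.C[C:6]#[CH:7]>>C[C:6]1=[CH:7][C:3](Br)(Br)[C:1]1=O` for the bromo member and `CCC[C:3](CCC)=[C:1]=O.C[C:6]#[CH:7]>>CCC[C:3]1(CCC)[C:1](=O)[C:6](C)=[CH:7]1` for the propyl member. What do you see on C3? In the bromo member it carries two bromine atoms, and in the propyl member it carries two propyl groups. Next to it stands C1, bonded to the oxygen. The partner is propyne in both reactions, with its methyl group on C6 and a hydrogen on C7. Now read off the bonds: C3-C7 forms, C1-C6 forms, C3-C1 drops to a single bond, and C6-C7 drops from a triple to a double bond. Each product is a four-membered ring carrying a ketone. The one change therefore sits directly on an atom that gains a bond.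

What could you say from the structures alone? The forecaster reasoned that the alkyne would attack C1. It reasoned that a stronger electrophile at C1 should mean a lower barrier. The forecaster expected the two bromines to supply this by pulling electrons inductively and by stabilising negative charge on C3. It thought the two propyl groups would do the opposite by pushing electrons into the ketene. The forecaster also thought the propyl chains would get in the way of the alkyne as it approached C3. Both effects should point one way, and the forecaster expected the bromo member to have the lower barrier by a clear gap.

Barriers are counted from the separated molecules; unless something else is named they are given in electronic energy, in the gas phase, at ωB97M-V/def2-TZVP//B3LYP-D3(BJ)/def2-SVP. The blind forecast that the bromo member would have the lower barrier holds: the barrier in electronic energy above the separated molecules at ωB97M-V/def2-TZVP//B3LYP-D3(BJ)/def2-SVP in the gas phase for the propyl member, 31.3 kcal/mol, is higher than that for the bromo member, 23.1 kcal/mol. On the size of the gap, the blind forecast of 6.0 kcal/mol for the gap by which the bromo member would lie below the other, both barriers taken in electronic energy above the separated molecules at ωB97M-V/def2-TZVP//B3LYP-D3(BJ)/def2-SVP in the gas phase, came out 2.2 kcal/mol too small. Across the pair, the barrier in electronic energy above the separated molecules at ωB97M-V/def2-TZVP//B3LYP-D3(BJ)/def2-SVP in the gas phase of the propyl member lies 8.2 kcal/mol above that of the bromo member.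

Now turn to the two transition states. By bond order is meant the Wiberg bond order in the IAO basis, at B3LYP-D3(BJ)/def2-SVP. The change sits on C3. The bond to ask about next is C3-C7. How far has it come? Here the share of its change in bond order that C3-C7 has made at the transition state of the propyl member, 24%, is larger than that at the transition state of the bromo member, 18%. And how do the two new bonds compare in length within each member? In the optimised structures, C1-C6 at the transition state of the bromo member, 1.69 Å, is shorter than C3-C7, 2.69 Å, and C3-C7 at the transition state of the propyl member, 2.69 Å, is longer than C1-C6, 1.67 Å. Which bond is further along? Here C1-C6 is further along than C3-C7 at the transition state of the bromo member, and at the transition state of the propyl member, C1-C6 is further along than C3-C7. Set the two members side by side and you find that the two members are about the same in the C3-C7 distance, the C1-C6 distance and the share of its change in bond order that C1-C6 has made, all at the transition state.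

Where does each reaction end? For the two products, the reaction energy in electronic energy between the separate, relaxed molecules of the two sides at ωB97M-V/def2-TZVP//B3LYP-D3(BJ)/def2-SVP in the gas phase for the bromo member, -52.1 kcal/mol, is lower than that for the propyl member, -42.3 kcal/mol. Finally, for the method behind the geometries, the barrier in electronic energy above the separated molecules at B3LYP-D3(BJ)/def2-SVP in the gas phase for the bromo member, 16.8 kcal/mol, is lower than that for the propyl member, 24.8 kcal/mol.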